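`C[C:9](=[CH2:8])[C-:4](c1ccccc1)[N+:7](C)=[CH2:6]`

Look at the group on C4: that is the one change between these two structures. The phenyl member carries a ring of six carbons there, and the dimethoxymethyl member carries one carbon bearing two methoxy groups. Here is the phenyl member, `C[C:9](=[CH2:8])[C-:4](c1ccccc1)[N+:7](C)=[CH2:6]>>C[C:9]1=[C:4](c2ccccc2)[N:7](C)[CH2:6][CH2:8]1`, and here is the dimethoxymethyl member, `COC(OC)[C-:4]([C:9](C)=[CH2:8])[N+:7](C)=[CH2:6]>>COC(OC)[C:4]1=[C:9](C)[CH2:8][CH2:6][N:7]1C`.

What do you read off the drawings? The reactant has a negative formal charge on C4 and a positive one on N7, and the product has neither. Each product holds a five-membered ring with one nitrogen in it. Two methylene ends, C6 and C8, join, and C6-C8 is the new bond. N7-C6 drops to a single bond, C9-C8 drops to a single bond, and C4-C9 rises to a double bond.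

Where does the varied group sit, then? It stands on C4, an atom that takes on no new partner, though its bond to C9 rises to a double bond. Between C4 and each end of the new bond stands one atom: N7 on one side, C9 on the other.

That leaves you with three questions. What does the swap do to the barrier? What do you find at each transition state? Where does each step end?

Unless the sentence names something else, read every energy as electronic energy at ωB97M-V/def2-TZVP on geometries from B3LYP-D3(BJ)/def2-SVP in the gas phase and every barrier as measured from the reactant at its lowest located minimum. Now the barrier. In the calculation, from the dimethoxymethyl member to the phenyl member the barrier in electronic energy above the reactant at its lowest located minimum at ωB97M-V/def2-TZVP//B3LYP-D3(BJ)/def2-SVP in the gas phase goes up by 2.4 kcal/mol, from 7.1 kcal/mol to 9.5 kcal/mol.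

Next, look at each transition state. Take the new bond, the one the drawings make from nothing. How long is it in each member? Side by side, C6-C8 at the transition state of the dimethoxymethyl member, 2.44 Å, and that bond at the transition state of the phenyl member, 2.46 Å, are about the same.

Where on the path does each transition state stand? By bond order is meant the Wiberg bond order in the IAO basis, at B3LYP-D3(BJ)/def2-SVP. For the two members, the transition state is early in both members.

And the end of the step? Both members arrive at the ring you saw in the drawings, and from end to end, the reaction energy in electronic energy between the reactant and the product, each at its lowest located minimum at ωB97M-V/def2-TZVP//B3LYP-D3(BJ)/def2-SVP in the gas phase for the dimethoxymethyl member, -49.6 kcal/mol, is higher than that for the phenyl member, -51.0 kcal/mol.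

Now return to the barrier, at the level that supplied the geometries: there, the barrier in electronic energy above the reactant at its lowest located minimum at B3LYP-D3(BJ)/def2-SVP in the gas phase for the phenyl member, 10.6 kcal/mol, is higher than that for the dimethoxymethyl member, 7.5 kcal/mol.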